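Notes to self on `N1[CH:8]=[C:7]=[N:5][CH2:3][CH2:9]1>>N1[C@@H:8]([C:7]#[N:5])[C@H:9]1[CH3:3]`. What the drawing shows: the reactant `[C:7]1=[CH:8]N[CH2:9][CH2:3][N:5]=1` is one ring of six atoms. Going round it: the ring amine nitrogen, then C8, then C7, then N5, then the methylene C3, then C9, which goes back to the amine nitrogen. C8, C7 and N5 are drawn as two cumulated double bonds. C9 carries H9 and sits between the amine nitrogen and C3. The product `[CH3:3][C@H:9]1N[C@H:8]1[C:7]#[N:5]` is a ring of three atoms made of the amine nitrogen, C8 and C9, with a cyano group (C7 and N5) on C8 and a methyl group (C3) on C9.

Bookkeeping, from the two drawings. C3-N5 breaks, which opens the six-membered ring. C9-H9 breaks and C3-H9 forms, so the hydrogen changes from C9 to the neighbouring carbon and the methylene becomes a methyl. C9-C8 forms, which closes the small ring. In the drawings C7-N5 goes from double to triple and C8-C7 drops to a single bond. The reacting atoms make a ring of six atoms at the saddle point.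

What would one expect from the structures alone? The forecaster reasoned that a hydrogen shift between adjacent carbons should run through a tight three-centre arrangement with the hydrogen roughly equidistant from both carbons. The forecaster thought that the amine nitrogen would stabilise positive character building on C9 as a hydride-like hydrogen leaves, and that a nucleophilic C8 would be well placed to bond to C9. It reasoned that the new carbon-carbon bond should be only partly formed, because C8 would have to rotate toward C9 while the six-membered frame dominated the geometry. The forecaster concluded that the hydrogen shift would therefore be further advanced than the ring closure.

Now the geometry at the saddle point. The calculation gives lengths of 1.23 Å for C9-H9 and 2.47 Å for C3-N5 and 1.47 Å for C3-H9 and 2.14 Å for C9-C8 at the transition state. For reference on the two bonds that break, the calculation gives a C9-H9 distance of 1.09 Å in the reactant as the data set optimised it and a C3-N5 distance of 1.49 Å. For the two that form, it gives a C3-H9 distance of 1.09 Å in the product as the data set optimised it and a C9-C8 distance of 1.49 Å. On the hydrogen's new bond: the blind forecast of 1.40 Å for C3-H9 at the transition state came out 0.07 Å too short, which counts as a hit. On the ring-closing bond: the forecast of 2.05 Å for C9-C8 came out 0.09 Å too short, which counts as a hit.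

Distances do not say how far each bond has changed, so bond orders next. Convention: by bond order is meant the Wiberg bond order in the IAO basis, by charge the IAO charge, at B3LYP-D3(BJ)/def2-SVP on the data set's geometries. For the two breaking bonds, the bond order of C9-H9 at the transition state, 0.57, is larger than that of C3-N5, 0.21. In terms of progress, C3-N5 has made 78% of its change in bond order at the transition state, and C9-H9 has made 39% of its change in bond order. C3-N5 is further along than C9-H9 at the transition state. For the two forming bonds, C3-H9 has made 34% of its change in bond order at the transition state, and C9-C8 has made 20% of its change in bond order. On these two bonds: the blind forecast that C3-H9 would be further along than C9-C8 at the transition state has the numbers leaning in its favour: they put C3-H9 ahead, though not by enough on every measure for a firm call. The ring opening also compares cleanly with the ring closure: C3-N5 is further along than C9-C8 at the transition state. The cumulated unit shows a C7-N5 bond order of 2.53 at the transition state and a C8-C7 bond order of 1.35. Over the whole set, on average the four forming and breaking bonds stand at 43% of their change in bond order, and this is a central transition state.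

What do the charges say on the hydrogen and on C9? The calculation gives a charge of 0.13 e on H9 in the reactant as the data set optimised it and a charge of -0.15 e on C9. At the saddle point it gives a charge of 0.23 e on H9 at the transition state and a charge of -0.07 e on C9. On C8 it gives a charge of -0.26 e on C8. H9 is more positive at the saddle point than in the reactant, so by these charges the guess of a hydride-like hydrogen did not hold.

How high is the barrier? The forecaster expected it to be high, because a carbon-nitrogen cleavage, a hydrogen shift and closure of a small ring would all be demanded at one saddle point. It thought the nitrile would give a strong pull toward the product.

For the energies, the level is ωB97X-D3/def2-TZVP in the gas phase and the energies are given in enthalpy, unless something else is named; a barrier is counted from the reactant as the data set optimised it. The data set of Grambow, Pattanaik and Green reports no path followed down from this saddle point; it checked that the motion of the imaginary mode fits the bonds that change; the energies at ωB97X-D3/def2-TZVP are the set's, and the bond orders, the charges and any energy named at B3LYP-D3(BJ)/def2-SVP are ours, on the set's geometries. The data set lists this step in the opposite direction: the side told here as the reactant is the one that it lists as the product, and the barrier told here is counted from the data set's own energies of the saddle point and of that side. The calculation gives a barrier of 49.9 kcal/mol in enthalpy at ωB97X-D3/def2-TZVP in the gas phase (above the reactant as the data set optimised it). On the barrier: the blind forecast of 45.0 kcal/mol for the barrier in enthalpy at ωB97X-D3/def2-TZVP in the gas phase (above the reactant as the data set optimised it) came out 4.9 kcal/mol too low. Comparing the two sides, the calculation gives a -38.7 kcal/mol reaction energy in enthalpy at ωB97X-D3/def2-TZVP in the gas phase (between the two sides as the data set optimised them). For the way back, the calculation gives an 88.6 kcal/mol reverse barrier in enthalpy at ωB97X-D3/def2-TZVP in the gas phase (above the product as the data set optimised it).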